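All four paths we look at today share their starting point, the diene `Br/[CH:9]=[CH:4]/[CH:5]=[CH2:2]` and the aldehyde `c1coc(C[CH:8]=[O:1])c1`, and they share a plan. The two ends of the diene, C2 and C9, each take one atom of the aldehyde's carbon-oxygen double bond, C8 or O1, and a six-membered ring closes. On every path two bonds form. C8-O1 drops to a single bond, C2-C5 drops to a single bond, C4-C9 drops to a single bond, and C5-C4 rises to a double bond. At each transition state the reacting atoms form a ring of six atoms.

Where is the fork, then? It lies in the pairing of the atoms. Look at the meta pairing, drawn here for the exo path: `Br/[CH:9]=[CH:4]/[CH:5]=[CH2:2].c1coc(C[CH:8]=[O:1])c1>>Br[C@H:9]1[CH:4]=[CH:5][CH2:2][C@H:8](Cc2ccco2)[O:1]1`. C2-C8 forms and C9-O1 forms, and the carbon that carries the bromine ends up bound to the ring oxygen. Now the ortho pairing, again for the exo path: `Br/[CH:9]=[CH:4]/[CH:5]=[CH2:2].c1coc(C[CH:8]=[O:1])c1>>Br[C@@H:9]1[CH:4]=[CH:5][CH2:2][O:1][C@H:8]1Cc1ccco1`. Here C9-C8 forms and C2-O1 forms, and the carbon with the bromine ends up bound to C8, the carbon that carries the side chain with the five-membered ring.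

Each pairing goes under two names, exo and endo, with the same bonds forming. Compare `Br[C@H:9]1[CH:4]=[CH:5][CH2:2][C@H:8](Cc2ccco2)[O:1]1` from the exo meta path with `Br[C@H:9]1[CH:4]=[CH:5][CH2:2][C@@H:8](Cc2ccco2)[O:1]1` from the endo meta path, and `Br[C@@H:9]1[CH:4]=[CH:5][CH2:2][O:1][C@H:8]1Cc1ccco1` from the exo ortho path with `Br[C@@H:9]1[CH:4]=[CH:5][CH2:2][O:1][C@@H:8]1Cc1ccco1` from the endo ortho path: within each pair, the products differ in the configuration at C8.

You need one definition now: by bond order is meant the Wiberg bond order in the IAO basis, at B3LYP-D3(BJ)/def2-SVP. Then you have three things to ask. How far has each new bond come at the transition state? How high is each barrier? Does any one path stand apart from the other three?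

Start with the exo meta path. How far have its two bonds come? C2-C8 has covered 50% of the way to its product bond order at the transition state of the exo meta path, and C9-O1 has covered 30% of the way to its product bond order. To talk about heights you need one convention: the setting, unless another is named: electronic energy, ωB97M-V/def2-TZVP//B3LYP-D3(BJ)/def2-SVP, the gas phase, with a barrier measured from the separated molecules. On that footing the calculation arrives at a barrier on the exo meta path of 23.2 kcal/mol in electronic energy above the separated molecules at ωB97M-V/def2-TZVP//B3LYP-D3(BJ)/def2-SVP in the gas phase.

Take the exo ortho path next. What has become of its new bonds? C9-C8 has covered 43% of the way to its product bond order at the transition state of the exo ortho path, and C2-O1 has covered 40% of the way to its product bond order. Here you find a barrier on the exo ortho path of 24.0 kcal/mol in electronic energy above the separated molecules at ωB97M-V/def2-TZVP//B3LYP-D3(BJ)/def2-SVP in the gas phase.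

The endo ortho path makes the same two bonds. C9-C8 has covered 47% of the way to its product bond order at the transition state of the endo ortho path, and C2-O1 has covered 38% of the way to its product bond order. It comes to a barrier on the endo ortho path of 23.1 kcal/mol in electronic energy above the separated molecules at ωB97M-V/def2-TZVP//B3LYP-D3(BJ)/def2-SVP in the gas phase.

That leaves the endo meta path, with C2-C8 and C9-O1 again. C2-C8 has covered 53% of the way to its product bond order at the transition state of the endo meta path, and C9-O1 has covered 26% of the way to its product bond order. For this one you read a barrier on the endo meta path of 22.4 kcal/mol in electronic energy above the separated molecules at ωB97M-V/def2-TZVP//B3LYP-D3(BJ)/def2-SVP in the gas phase.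

Does any one path stand apart, then? Put the two endo paths side by side: the barrier in electronic energy above the separated molecules at ωB97M-V/def2-TZVP//B3LYP-D3(BJ)/def2-SVP in the gas phase of the endo ortho path and that of the endo meta path lie 0.7 kcal/mol apart, which counts as about the same. The endo meta path and the endo ortho path lie too close to name a winner. The four paths span a range of 1.6 kcal/mol between the lowest and the highest value of the barrier in electronic energy above the separated molecules at ωB97M-V/def2-TZVP//B3LYP-D3(BJ)/def2-SVP in the gas phase in the series. From the endo meta path to the exo ortho path the barrier in electronic energy above the separated molecules at ωB97M-V/def2-TZVP//B3LYP-D3(BJ)/def2-SVP in the gas phase goes up by 1.6 kcal/mol, from 22.4 kcal/mol to 24.0 kcal/mol.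

What tells the four transition states apart? Begin with the balance between the two new bonds. In rising order of the synchronicity at the transition state: the endo meta path, 0.65; the exo meta path, 0.74; the endo ortho path, 0.89; the exo ortho path, 0.95. And on the meta paths, which bond has come further? At the transition state of the exo meta path, C9-O1 is less advanced than C2-C8, and at the transition state of the endo meta path, C9-O1 is less advanced than C2-C8.

How far have the new bonds come as a pair? The two forming bonds have made 40% of their change in bond order on average at the transition state of the exo meta path, and the two forming bonds have made 42% of their change in bond order on average at the transition state of the exo ortho path. For the endo paths, the two forming bonds have made 43% of their change in bond order on average at the transition state of the endo ortho path, and the two forming bonds have made 39% of their change in bond order on average at the transition state of the endo meta path.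

Where, then, does each transition state stand on its way? The transition state of the exo meta path is early, and the transition state of the endo meta path is early. Turning to the ortho pairing, the transition state of the exo ortho path is central, and the transition state of the endo ortho path is central.

And what of the products at the end of each path? In rising order of the reaction energy in electronic energy between the separate, relaxed molecules of the two sides at ωB97M-V/def2-TZVP//B3LYP-D3(BJ)/def2-SVP in the gas phase: the exo meta path, -35.3 kcal/mol; the endo meta path, -32.9 kcal/mol; the endo ortho path, -31.4 kcal/mol, and the exo ortho path, -30.7 kcal/mol, about the same.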